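`O=[N+]([O-])c1cccc(C[C:6]#[CH:7])c1.C[S:8][OH:9]`

You need three bonds here: C6-H9 and C7-S8 have to be made, and O9-H9 has to be broken, as you can read from the reaction as drawn, `O=[N+]([O-])c1cccc(C[C:6]#[CH:7])c1.C[S:8][OH:9]>>C[S@@:8](/[CH:7]=[CH:6]/Cc1cccc([N+](=O)[O-])c1)=[O:9]`. As drawn, from left to right, this step is a syn addition of a sulfenic acid to an alkyne over five centres, giving the vinyl sulfoxide.

What are the two molecules on the left? One is a benzene ring with a nitro group and, meta to it, a methylene group that carries a terminal alkyne. C6 is the inner alkyne carbon, bound to that methylene, and C7 is the end carbon, with a hydrogen of its own. The other molecule is the sulfenic acid, with a methyl group on S8 and with H9 on O9.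

What stands on the right? One molecule, the vinyl sulfoxide, which holds the atoms of both partners. Where does H9 go? It leaves O9 and lands on C6, while S8 takes the end carbon, C7. C6-C7 is drawn as a triple bond on the left and as a double bond on the right. O9 now stands on S8 alone, drawn with a double bond to it.

What does the drawing tell you about the new alkene? H9 and S8 stand on the same side of it, and the methylene group stands across from S8. And S8 itself? In the product it is a stereocentre, drawn with one definite configuration.

The class is one in which two molecules become one; both reaction energies are taken between the separate, relaxed molecules of the two sides, the reactant side's energy being taken off the product side's; geometries, harmonic frequencies and energies are all computed at B3LYP-D3(BJ)/def2-SVP in the gas phase; 298.15 K, every species an ideal gas at 1 atm. For this step the calculation gives a reaction energy of -27.0 kcal/mol in electronic energy and of -11.2 kcal/mol in free energy: its correction is +15.8 kcal/mol. +13.7 kcal/mol is the entropy term by itself: two freely moving molecules have become one, which trades translation and rotation for vibration; the remaining +2.1 kcal/mol of the correction comes from zero-point energy and thermal enthalpy. Class aside, over 22,021 computed steps in which two molecules become one, none larger than 28 non-hydrogen atoms, the middle one of the corrections is +18.1 kcal/mol; four in five stay between +16.1 kcal/mol and +19.7 kcal/mol; for a step whose class is not counted, that gives: electronic reaction energy plus 18.1 kcal/mol, margin 2.0 kcal/mol. That count is mostly of cycloadditions, though, and a whole class of any kind can lie outside its margin, often at about 15 kcal/mol. Set apart as this class, 289 counted steps show a median correction of +15.2 kcal/mol, with +14.0 kcal/mol to +16.5 kcal/mol for four in five; this step lies inside that range. The reaction energy in free energy of a further step of this class is estimated by its electronic reaction energy plus 15.2 kcal/mol, the margin being 1.3 kcal/mol, as far as that range reaches from the median; both margins are on the correction between the two kinds of energy, neither on the level's own error. Worked on this step, the rule by the count of molecules gives -8.9 kcal/mol; computed: -11.2 kcal/mol; 2.3 kcal/mol apart, outside the count's margin of 2.0 kcal/mol. By the class's median, -27.0 kcal/mol plus 15.2 kcal/mol, the estimate for this step is -11.8 kcal/mol: a gap of 0.6 kcal/mol to the computed -11.2 kcal/mol, inside the class's margin of 1.3 kcal/mol; here the class's rule comes nearer.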